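`O=[C:7]1[CH:9]=[C:8](C2OCCO2)[CH2:3]1`

Which number do I quote as the barrier of this step, when one saddle point can carry several?

Take the bonds C7-C3, C7-C9, C8-C3 and C9-C8 in this drawing: `O=[C:7]1[CH:9]=[C:8](C2OCCO2)[CH2:3]1>>O=[C:7]=[CH:9][C:8](C1OCCO1)=[CH2:3]`. C7-C3 breaks, and it is the one bond drawn as lost. C7-C9 rises to a double bond. C8-C3 rises to a double bond as well. C9-C8 drops to a single bond. No pair of separate atoms becomes bonded. The reactant holds a four-membered ring of carbon atoms, and the product has no ring of that size. The ring with two oxygens on C8 is drawn alike on both sides.

As drawn, from left to right, this step is an electrocyclic ring opening of a cyclobutenone to a vinylketene.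

Now for what is open. How high does the saddle point between these two structures stand above the reactant? Does that height change when its energy comes from another method? Does it move when a continuum surrounds the molecule?

A height needs a convention: unless something else is named, an energy here is an electronic energy at ωB97M-V/def2-TZVP on geometries from B3LYP-D3(BJ)/def2-SVP in the gas phase, and a barrier is counted from the reactant at its lowest located minimum. For this step, the calculation arrives at a 27.8 kcal/mol barrier in electronic energy above the reactant at its lowest located minimum at ωB97M-V/def2-TZVP//B3LYP-D3(BJ)/def2-SVP in the gas phase.

Keep that saddle point in mind, because the structure stays the same from here on. What changes is the way its energy is computed, and each method has its own answer. On the geometries optimised at B3LYP-D3(BJ)/def2-SVP, the saddle point's and those of the minima on both sides, the barrier in electronic energy above the reactant at its lowest located minimum in the gas phase comes to 24.9 kcal/mol at B3LYP-D3(BJ)/def2-SVP, 25.6 kcal/mol at B3LYP-D3(BJ)/6-31G(d), 27.7 kcal/mol at PBE0-D3(BJ)/def2-SVP, 29.0 kcal/mol at ωB97X-D/6-311+G(d,p) and 27.8 kcal/mol at ωB97M-V/def2-TZVP.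

Now take these one at a time, with the method that produced the geometries as the reference. To begin, set against B3LYP-D3(BJ)/def2-SVP, B3LYP-D3(BJ)/6-31G(d)//B3LYP-D3(BJ)/def2-SVP moves the barrier, counted from the reactant at its lowest located minimum, by 0.7 kcal/mol, which counts as about the same, both in electronic energy in the gas phase. Next, set against B3LYP-D3(BJ)/def2-SVP, PBE0-D3(BJ)/def2-SVP//B3LYP-D3(BJ)/def2-SVP raises the barrier, counted from the reactant at its lowest located minimum, by 2.8 kcal/mol, both in electronic energy in the gas phase. The third comparison is this one: set against B3LYP-D3(BJ)/def2-SVP, ωB97X-D/6-311+G(d,p)//B3LYP-D3(BJ)/def2-SVP raises the barrier, counted from the reactant at its lowest located minimum, by 4.1 kcal/mol, both in electronic energy in the gas phase.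

One question remains, the one about the surroundings. The calculation holds two continuum models for each of two solvents. With the first solvent, going from the gas phase to a conductor-like polarizable continuum model of toluene at B3LYP-D3(BJ)/def2-SVP, in electronic energy, moves the barrier, counted from the reactant at its lowest located minimum, by 1.0 kcal/mol, which counts as about the same. With its second model, going from the gas phase to the SMD (solvation model based on density) continuum model of toluene at B3LYP-D3(BJ)/def2-SVP, in electronic energy, raises the barrier, counted from the reactant at its lowest located minimum, by 1.9 kcal/mol. Turning to the other solvent, going from the gas phase to a conductor-like polarizable continuum model of acetonitrile at B3LYP-D3(BJ)/def2-SVP, in electronic energy, raises the barrier, counted from the reactant at its lowest located minimum, by 1.7 kcal/mol. And with its second model, going from the gas phase to the SMD (solvation model based on density) continuum model of acetonitrile at B3LYP-D3(BJ)/def2-SVP, in electronic energy, raises the barrier, counted from the reactant at its lowest located minimum, by 2.5 kcal/mol.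

Last, where does the step lead? The step has a -4.8 kcal/mol reaction energy in electronic energy between the minima at the two ends of the path at B3LYP-D3(BJ)/def2-SVP in the gas phase. It also has a -2.3 kcal/mol reaction energy in electronic energy between the minima at the two ends of the path at ωB97M-V/def2-TZVP//B3LYP-D3(BJ)/def2-SVP in the gas phase.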